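Groups at the reacting atoms, as drawn in `O=[C:6]1[CH2:5][C:8](Br)=[CH:2][C@@H:7](c2ccccc2)[O:3]1>>O=[C:6]=[O:3].Br[C:8](=[CH2:5])/[CH:2]=[CH:7]\c1ccccc1`: a phenyl group on C7, a bromine on C8, and a carbonyl oxygen on C6.

The step drawn here, read from left to right, is a retro-hetero-Diels-Alder loss of carbon dioxide from a 3,6-dihydro-2-pyranone to a diene.

The left side is one molecule, `O=[C:6]1[CH2:5][C:8](Br)=[CH:2][C@@H:7](c2ccccc2)[O:3]1`, a six-membered ring that runs C6, C5, C8, C2, C7, O3. The right side is two molecules: carbon dioxide, `O=[C:6]=[O:3]`, and the open-chain diene `[CH2:5]=[C:8](Br)/[CH:2]=[CH:7]\c1ccccc1`. Carbon dioxide takes C6 and O3 out of the ring, and the diene is the chain of the other four ring atoms, C5, C8, C2 and C7. Two ring bonds break: C5-C6 and C7-O3. No two atoms end up joined that were apart on the left; what is new on the product side is three double bonds between atoms already linked. C5-C8 rises to a double bond, which makes C5 a methylene end and leaves the bromine on an inner carbon of the diene. C2-C7 rises to a double bond, while C8-C2 drops to a single bond. O3-C6 rises to a double bond, the second on C6. C7 is a stereocentre on the left and has lost that status on the right, where the phenyl group and C8 are drawn cis across C2-C7.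

Both reaction energies are differences between the separate, relaxed molecules of the two sides, product side less reactant side; throughout this class one molecule becomes two; everything here is at B3LYP-D3(BJ)/def2-SVP in the gas phase, the geometries and harmonic frequencies too.

This step has an electronic reaction energy of 2.9 kcal/mol; with zero-point energy it stands at -0.6 kcal/mol: a correction of -3.5 kcal/mol.

The correction is a change in zero-point energy, the energy that every vibration keeps even at absolute zero: two molecules made from one have fewer vibrations together than the one had.

Taking every class together, over 8,144 computed steps in which one molecule becomes two, none larger than 24 non-hydrogen atoms, the median correction is -3.8 kcal/mol, four in five from -5.0 kcal/mol to -2.4 kcal/mol; a step of an unknown class can go by this: take 3.8 kcal/mol off its electronic reaction energy, give or take 1.4 kcal/mol.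

The 492 steps counted for this class have their median correction at -3.6 kcal/mol, and four in five of the corrections lie between -3.9 kcal/mol and -3.3 kcal/mol; this step lies inside that range.

To estimate the reaction energy with zero-point energy of a further step of this class, take 3.6 kcal/mol off its electronic reaction energy and allow 0.3 kcal/mol, that range's farthest reach from its median; such a margin covers the correction alone and says nothing of how accurate either reaction energy is.

On this step, by the count of molecules alone, 2.9 kcal/mol less 3.8 kcal/mol gives -0.9 kcal/mol, 0.3 kcal/mol from the computed -0.6 kcal/mol: inside the count's margin of 1.4 kcal/mol.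

Worked with the class's median, 2.9 kcal/mol less 3.6 kcal/mol comes to -0.7 kcal/mol, 0.1 kcal/mol from the computed -0.6 kcal/mol, inside the class's margin of 0.3 kcal/mol; the nearer estimate is the class's.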